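I start from the drawing: `Brc1ccc(-c2cc[n:6]cc2)cc1.[CH2:4]1[O:3][O:1]1>>Brc1ccc(-c2cc[n+:6]([O-:3])cc2)cc1.[CH2:4]=[O:1]`. The left partner has two rings joined by one bond. One ring is a benzene ring with bromine on it, opposite that joining bond. The other is a six-membered ring with one nitrogen, and the joining bond stands opposite that nitrogen. N6 carries no substituent. Its two neighbours are ring carbons bearing hydrogen. The right partner is a three-membered ring of one carbon and two oxygens. Its carbon, C4, is a methylene group, and O3 and O1 are joined to each other.

Now I compare the two sides. N6-O3 forms. O3-O1 breaks. O3-C4 breaks. O1-C4 rises to a double bond. On the right, N6 bears a formal plus charge and O3 a formal minus charge, while C4 and O1 leave as `C=O`. As drawn, from left to right, this step is an oxidation of a pyridine at nitrogen to its N-oxide by a dioxirane.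

That gives me my questions. How high is the saddle point between these two sides? What number does each level put on that one saddle point? And what does each level give for the reaction energy?

I fix the ground first. The saddle point and the minima on both sides were optimised at B3LYP-D3(BJ)/def2-SVP in gas phase. Every other level is a single point on those geometries. My convention: unless the sentence names something else, read every energy as electronic energy at B3LYP-D3(BJ)/def2-SVP in the gas phase and every barrier as measured from the separated molecules.

I begin at the level of the geometry, where the step has a barrier of 10.1 kcal/mol in electronic energy above the separated molecules at B3LYP-D3(BJ)/def2-SVP in the gas phase. I keep the basis set and go through the functionals. The first single point shows a barrier of 13.2 kcal/mol in electronic energy above the separated molecules at B3LYP/def2-SVP//B3LYP-D3(BJ)/def2-SVP in the gas phase. Next I take a barrier of 13.9 kcal/mol in electronic energy above the separated molecules at PBE0-D3(BJ)/def2-SVP//B3LYP-D3(BJ)/def2-SVP in the gas phase. A third functional brings a barrier of 19.2 kcal/mol in electronic energy above the separated molecules at ωB97X-D/def2-SVP//B3LYP-D3(BJ)/def2-SVP in the gas phase. Then I exchange the basis set, and that single point has a barrier of 10.3 kcal/mol in electronic energy above the separated molecules at B3LYP-D3(BJ)/6-31G(d)//B3LYP-D3(BJ)/def2-SVP in the gas phase.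

Now the two ends of the step. I take the levels in the same order. The level of the geometry assigns a -34.8 kcal/mol reaction energy in electronic energy between the separate, relaxed molecules of the two sides at B3LYP-D3(BJ)/def2-SVP in the gas phase. Next stands a -34.0 kcal/mol reaction energy in electronic energy between the separate, relaxed molecules of the two sides at B3LYP/def2-SVP//B3LYP-D3(BJ)/def2-SVP in the gas phase. After it I note a -33.4 kcal/mol reaction energy in electronic energy between the separate, relaxed molecules of the two sides at PBE0-D3(BJ)/def2-SVP//B3LYP-D3(BJ)/def2-SVP in the gas phase. The third functional has a -31.8 kcal/mol reaction energy in electronic energy between the separate, relaxed molecules of the two sides at ωB97X-D/def2-SVP//B3LYP-D3(BJ)/def2-SVP in the gas phase. The other basis set brings a -30.4 kcal/mol reaction energy in electronic energy between the separate, relaxed molecules of the two sides at B3LYP-D3(BJ)/6-31G(d)//B3LYP-D3(BJ)/def2-SVP in the gas phase.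

What remains is each barrier set against the level of the geometry, one level at a time. Going from B3LYP-D3(BJ)/def2-SVP to B3LYP/def2-SVP//B3LYP-D3(BJ)/def2-SVP, in electronic energy in the gas phase, raises the barrier, counted from the separated molecules, by 3.1 kcal/mol. I write down the next one: going from B3LYP-D3(BJ)/def2-SVP to PBE0-D3(BJ)/def2-SVP//B3LYP-D3(BJ)/def2-SVP, in electronic energy in the gas phase, raises the barrier, counted from the separated molecules, by 3.8 kcal/mol. For the third functional, going from B3LYP-D3(BJ)/def2-SVP to ωB97X-D/def2-SVP//B3LYP-D3(BJ)/def2-SVP, in electronic energy in the gas phase, raises the barrier, counted from the separated molecules, by 9.1 kcal/mol. The basis set closes my list: going from B3LYP-D3(BJ)/def2-SVP to B3LYP-D3(BJ)/6-31G(d)//B3LYP-D3(BJ)/def2-SVP, in electronic energy in the gas phase, moves the barrier, counted from the separated molecules, by 0.2 kcal/mol: the two values count as about the same.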